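Which bonds have to be made and which broken in `CO/[CH:6]=[CH:4]/[CH:2]=[CH2:7].O=C1C=CC(=O)[CH:1]=[C:5]1Br>>CO[C@@H:6]1[CH:4]=[CH:2][CH2:7][C@H:1]2C(=O)C=CC(=O)[C@@:5]12Br`, and what stands at the reacting atoms? As drawn, from left to right, this step is a Diels-Alder reaction. Two new bonds have to be made, C7-C1 and C6-C5; nothing has to be broken outright, and what is lost is double-bond character. C1-C5, C7-C2 and C4-C6 each drop to a single bond, and C2-C4 rises to a double bond. The left-hand molecule is a methoxy-substituted butadiene, an open chain of four carbons running C7, C2, C4, C6. C7 is its methylene end. C6, at the other end, carries one hydrogen and the methoxy group, and the C4-C6 double bond is drawn trans. The right-hand molecule is a bromo-substituted benzoquinone, a six-membered ring with two carbonyl groups opposite each other. In the double bond C1-C5, C1 carries a hydrogen and C5 the bromine, and each of the two is bonded to a carbonyl carbon. The product is one molecule with two six-membered rings that share C1-C5. The new ring runs C1, C7, C2, C4, C6, C5 and has C2-C4 as its one double bond. In it the methoxy-bearing C6 is bonded to the bromine-bearing C5, and the methylene C7 to the hydrogen-bearing C1. The product is drawn with a defined configuration at C6, C1 and C5. All energies are electronic energies in the gas phase; the two levels differ in how the energy is computed, not in the structures: the geometries are those of B3LYP-D3(BJ)/def2-SVP; reaction energies are differences between the separate, relaxed molecules of the two sides. This step's reaction energy is -23.4 kcal/mol at B3LYP/def2-SVP and -36.4 kcal/mol at B3LYP-D3(BJ)/def2-SVP; that is a shift of -13.0 kcal/mol. For this class (4,069 counted steps), the shift has a median of -9.3 kcal/mol, eight of ten from -11.3 kcal/mol to -7.7 kcal/mol; this step is among those counted and lies under that span. Given a further step of the class, take 9.3 kcal/mol off its reaction energy at B3LYP/def2-SVP to estimate the one at B3LYP-D3(BJ)/def2-SVP, with a margin of 2.0 kcal/mol, as far as that span reaches from the median; that margin is on the change of level alone. Applied to this step, the rule turns -23.4 kcal/mol into -32.7 kcal/mol (less 9.3 kcal/mol); the calculation at B3LYP-D3(BJ)/def2-SVP has -36.4 kcal/mol, 3.7 kcal/mol away, outside the margin.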